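A: One bond has to break in `C[C:8]1=[CH:4][C@H:5](c2ncco2)[O:1]1>>C[C:8](/[CH:4]=[CH:5]/c1ncco1)=[O:1]`, and that bond is O1-C5.

B: Does any new bond form between atoms that start apart?

A: None does. Every other change is a change of order among atoms already joined. Reactant and product are isomers, one molecule in and one molecule out, and both are neutral as drawn.

B: Read me the reactant, atom by atom.

A: It has a four-membered ring of O1, C5, C4 and C8. C8 carries the methyl group and is double-bonded to C4. C4 carries one hydrogen. C5 carries one hydrogen and the oxazole ring, and it is a stereocentre. O1 bridges C5 and C8 through two single bonds.

B: Take away O1-C5. What is left at O1?

A: O1 then hangs on C8 alone, and O1-C8 rises to a double bond. That is the carbonyl group of the methyl ketone in the product.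

B: C8 cannot keep four bonds to its neighbours and a double bond to C4 as well. What gives way?

A: C8-C4 drops to a single bond. C4-C5 rises to a double bond, which gives C5 back the bond it lost to O1.

B: Then the ring is gone and the carbon-carbon double bond stands one position along the chain?

A: Yes. The product is an open chain, with the acetyl carbon and the oxazole ring trans across C4-C5 as drawn. C5 is an alkene carbon there, and its stereocentre is gone. Each substituent stays on its atom: the methyl group on C8, the hydrogen on C4, the hydrogen and the oxazole ring on C5. The oxazole ring keeps all its bonds as drawn.

B: How high is the pass from the ring to the chain?

A: No structure was relaxed in a solvent: each number there rests on single points at the gas-phase geometries and is set against the gas phase; energies are electronic, at B3LYP-D3(BJ)/def2-SVP, the barrier counted from the minimum at the reactant end of the path; 0.5 kcal/mol or less counts as about the same.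

B: And the opening of the ring itself?

A: The calculation gives it a barrier of 18.1 kcal/mol in the gas phase.

B: The conductor-like model lowers the barrier by 1.2 kcal/mol in acetonitrile and lowers it by 0.6 kcal/mol in toluene.

A: SMD lowers the barrier by 0.8 kcal/mol in acetonitrile and lowers it by 0.4 kcal/mol in toluene: the second counts as about the same as in the gas phase.

B: The conductor-like model and SMD lie within 0.5 kcal/mol of each other in the barrier, for each solvent.

A: The charges are IAO charges.

B: The labelled atoms are O1, the ring oxygen; C8, the ring carbon with the methyl group; C4, the ring carbon with one hydrogen; and C5, the ring carbon with the oxazole ring: at them O1-C5 breaks, O1-C8 rises to a double bond, C8-C4 drops to a single bond and C4-C5 rises to a double bond.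

A: The labelled atoms bear about as much charge, whatever its sign, at the transition state as at the reactant end of the path.

B: Take 100 steps computed alike whose labelled atoms bear about as much charge, signs aside, at the transition state: acetonitrile in the conductor-like model lowers the barrier in 48 of them, leaves it about the same in 35 and raises it in 17; this step is among the 48 with the lower barrier; in SMD acetonitrile lowers this step's barrier.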